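Bonds to make, read off `C=C[C:5](C(=O)OC)=[N+:2]=[N-:6].C[C:8]#[C:4]C(F)(F)F>>C=C[C@@:5]1(C(=O)OC)[N:2]=[N:6][C:8](C)=[C:4]1C(F)(F)F`, are C5-C4 and N6-C8. The step drawn here, read from left to right, is a 1,3-dipolar cycloaddition of a diazo compound to an alkyne. Nothing is drawn as breaking outright: C5-N2 drops to a single bond and C4-C8 drops to a double bond. The diazo compound is a methyl ester, and its C5 carries a vinyl group and the ester group besides the double bond to N2. N2 is the inner nitrogen, drawn with the formal plus charge; N6 is the terminal nitrogen, drawn with the formal minus charge. The alkyne has no hydrogen on either reacting carbon: C4 carries a trifluoromethyl group and C8 a methyl group. C5-C4 joins the diazo carbon to the carbon with the trifluoromethyl group, and N6-C8 joins the terminal nitrogen to the carbon with the methyl group. The product is a five-membered ring of C5, N2, N6, C8 and C4, and it carries no formal charges. C5 ends with four single bonds, to N2, C4, the vinyl carbon and the ester carbonyl carbon, and it is drawn as a stereocentre of one configuration. Each barrier stands above the separated molecules; the geometries are those optimised in the gas phase, and a solvent model enters by single-point energies on them; barriers are told in electronic energy, at B3LYP-D3(BJ)/def2-SVP. For this step a barrier of 13.4 kcal/mol in the gas phase stands beside one of 14.3 kcal/mol in a conductor-like polarizable continuum model of toluene, a shift of +0.9 kcal/mol with the change of medium. Taking the 739 counted steps of the class together, eight of ten shifts lie from +0.1 kcal/mol to +1.7 kcal/mol, around a median of +1.0 kcal/mol; this step does not belong to those counted and lies within that span. As for a further step of this class, add 1.0 kcal/mol to the value in the gas phase, and the result estimates that step's barrier in the conductor-like model of toluene, plus or minus 0.9 kcal/mol, the farthest that the span runs from its median; that margin is on the change of medium alone; with 0.9 kcal/mol of margin on 1.0 kcal/mol, eight cases of ten share the sign of the shift, while its size runs from +0.1 kcal/mol to +1.7 kcal/mol: which way is settled, how far is not. Carried out on this step, the rule gives 13.4 kcal/mol plus 1.0 kcal/mol, that is 14.4 kcal/mol; in the conductor-like model of toluene the calculation finds 14.3 kcal/mol; the two lie 0.1 kcal/mol apart, inside the margin; had nothing been added, 0.9 kcal/mol would lie between the two.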